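What the forecaster could see was the pair of drawn structures, the list of bonds that change, and the method by which the step would be treated; what it could not see was any energy, any distance or any bond order. The reactant is `CC(O)NNN`, and with the reacting atoms marked the step is `C[CH:5](O)[NH:2][NH:3]N>>C[C-:5](O)/[NH+:2]=[N:3]/N.[H][H]`. As drawn, C5 carries a methyl group, a hydroxyl group, the hydrogen H5 and the nitrogen N2. N2 is joined to N3, which bears an amino group and the hydrogen H3. In the step C5-H5 breaks, N3-H3 breaks, and H5-H3 forms, so that a hydrogen molecule `[H][H]` leaves. What remains is `C[C-:5](O)/[NH+:2]=[N:3]/N`, drawn with a negative formal charge on C5 and a positive formal charge on N2. The reacting atoms C5, N2, N3, H3 and H5 make up a ring of five at the transition state.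

From this the forecaster reasoned toward a barrier. It reasoned that two sigma bonds would have to be given up with only the new bond between the hydrogens in return. The forecaster assumed that the electrons of the bond from carbon to hydrogen would stay on C5 as a lone pair. In the forecaster's view the hydroxyl group would steady that lone pair only weakly, and the methyl group was thought to offer nothing. The forecaster held that the two hydrogens would have to come within bonding reach of each other while both of their old bonds were already giving way. It thought that charge separation at the saddle point would add to the cost. The barrier was therefore expected to be very costly for a single step.

On the geometry, the forecaster judged that the saddle point should look like the products. The new bond between the hydrogens was expected to be close to its final length, and the bond from N3 to H3 should be clearly stretched.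

Now the calculation, beginning with the geometry. At the start it gives C5-H5 at 1.11 Å at the reactant end of the path and N3-H3 at 1.02 Å. At the saddle point it gives lengths of 0.93 Å for H5-H3 and 1.84 Å for C5-H5 and 1.49 Å for N3-H3 at the transition state. For the hydrogen molecule once released it gives H5-H3 at 0.77 Å at the product end of the path. The motion across the saddle point has a single imaginary frequency of 787i cm-1.

How far each bond has changed needs a definition: the charges are IAO charges and the bond orders are of Wiberg's kind, in the IAO basis, at B3LYP-D3(BJ)/def2-SVP. With that in hand, the calculation gives an H5-H3 bond order of 0.59 at the transition state and an N3-H3 bond order of 0.35. For the two bonds to hydrogen that are given up, the bond order of C5-H5 at the transition state, 0.24, is smaller than that of N3-H3, 0.35. The bond between C5 and N2 is drawn single on both sides of the equation; the calculation gives it a C5-N2 bond order of 1.30 at the transition state. As an overall figure, on average the three forming and breaking bonds stand at 66% of their change in bond order. As for the course of the change, along the path the bonds change in one stage.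

The charges show where the electrons of the departing hydrogens sit. For H5 the calculation gives a charge of 0.11 e on H5 at the reactant end of the path and then a charge of -0.14 e on H5 at the transition state. For H3 it gives a charge of 0.24 e on H3 at the reactant end of the path and then a charge of 0.07 e on H3 at the transition state.

The energies come next, and their convention is stated once: barriers are counted from the minimum at the reactant end of the path; unless something else is named they are given in electronic energy, in the gas phase, at ωB97M-V/def2-TZVP//B3LYP-D3(BJ)/def2-SVP. The calculation gives a barrier of 69.1 kcal/mol in electronic energy above the minimum at the reactant end of the path at ωB97M-V/def2-TZVP//B3LYP-D3(BJ)/def2-SVP in the gas phase. For the step as a whole it gives a reaction energy of 53.8 kcal/mol in electronic energy between the minima at the two ends of the path at ωB97M-V/def2-TZVP//B3LYP-D3(BJ)/def2-SVP in the gas phase.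

The guesses can now be taken one at a time. On the height of the climb, the blind forecast of 72.0 kcal/mol for the barrier in electronic energy above the minimum at the reactant end of the path at ωB97M-V/def2-TZVP//B3LYP-D3(BJ)/def2-SVP in the gas phase came out 2.9 kcal/mol too high. On the place of the saddle point along the path, the blind forecast that the transition state would be late holds: the saddle point is late. On the bond between the two hydrogens, the blind forecast of 0.95 Å for H5-H3 at the transition state came out 0.02 Å too long, which counts as a hit. On the bond from nitrogen to hydrogen, the forecast of 1.40 Å for N3-H3 came out 0.09 Å too short, which counts as a hit.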